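The bonds to settle in `Cl[C:6]1=[CH:4]C[CH:5]=[CH:8]1.C/[N:2]=[CH:3]/C1CC1>>C[N:2]1[C@H:5]2C[C@H:4]([C:6](Cl)=[CH:8]2)[C@H:3]1C1CC1` are these. C4-C3 forms. C5-N2 forms. Two bonds form, and no bond breaks outright. Other bonds change their drawn order. C3-N2 drops to a single bond. C4-C6 drops to a single bond. C8-C5 drops to a single bond. C6-C8 rises to a double bond.

As drawn, from left to right, this step is a hetero-Diels-Alder reaction of a diene with a heterodienophile.

I look at the partners now. The diene `Cl[C:6]1=[CH:4]C[CH:5]=[CH:8]1` is a five-membered ring. C4 and C5 are its two ends, with a methylene between them. Chlorine is bonded to C6. In `C/[N:2]=[CH:3]/C1CC1`, the reacting bond is C3-N2. N2 carries a methyl group and C3 carries a cyclopropyl group. In the product `C[N:2]1[C@@H:5]2[CH:8]=[C:6](Cl)[C@@H:4](C2)[C@H:3]1C1CC1`, that methylene joins C4 and C5 as a bridge.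

The saddle point is exo, and its reacting atoms form a ring of six atoms. I take that saddle point and the minima on both sides as optimised at B3LYP-D3(BJ)/def2-SVP. Every other level here is a single point on those structures. Two questions are open. How high is the barrier? What does each of the other levels do to that number?

Unless something else is named, barriers are counted from the separated molecules and given in electronic energy, in the gas phase, at B3LYP-D3(BJ)/def2-SVP.

I start with the shifts, before any barrier itself. I take the first single-point level now. From B3LYP-D3(BJ)/def2-SVP to M06-2X/6-311+G(d,p)//B3LYP-D3(BJ)/def2-SVP the barrier, counted from the separated molecules, rises by 2.7 kcal/mol; both barriers are in electronic energy in the gas phase. On to the second single-point level. From B3LYP-D3(BJ)/def2-SVP to ωB97M-V/def2-TZVP//B3LYP-D3(BJ)/def2-SVP the barrier, counted from the separated molecules, rises by 4.6 kcal/mol; both barriers are in electronic energy in the gas phase.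

Now I write down the barriers themselves, in the same order of levels. One set of structures, the saddle point and the minima on both sides as optimised at B3LYP-D3(BJ)/def2-SVP, gives a barrier in electronic energy above the separated molecules in the gas phase of 19.5 kcal/mol at B3LYP-D3(BJ)/def2-SVP, 22.2 kcal/mol at M06-2X/6-311+G(d,p) and 24.1 kcal/mol at ωB97M-V/def2-TZVP.

The other end of the step remains. What is the reaction energy at each level? I begin with the geometry's own level, where the calculation gives a reaction energy of -16.6 kcal/mol between the separate, relaxed molecules of the two sides, in electronic energy at B3LYP-D3(BJ)/def2-SVP in the gas phase. The first single-point level comes out at a reaction energy of -17.9 kcal/mol between the separate, relaxed molecules of the two sides, in electronic energy at M06-2X/6-311+G(d,p)//B3LYP-D3(BJ)/def2-SVP in the gas phase. For the second single-point level, I note a reaction energy of -17.7 kcal/mol between the separate, relaxed molecules of the two sides, in electronic energy at ωB97M-V/def2-TZVP//B3LYP-D3(BJ)/def2-SVP in the gas phase.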